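Start with the ring of five reacting atoms at the saddle point of this step, whose two molecules stand here as drawn: `COC(=O)[C:8]#[N+:2][O-:1].C/[CH:6]=[N:3]/c1ccccc1>>COC(=O)[C:8]1=[N:2][O:1][C@H:6](C)[N:3]1c1ccccc1`. As drawn, from left to right, this step is a 1,3-dipolar cycloaddition of a nitrile oxide to an imine. Which atoms make up that ring? C8, N2 and O1 come from the nitrile oxide, C6 and N3 from the imine. What does the nitrile oxide look like? Its reacting chain runs from C8 through N2 to O1: C8 is triple-bonded to N2, N2 carries a formal positive charge and O1 a formal negative one. C8 also bears a methyl ester group, attached through the carbonyl carbon. And the imine? C6 is double-bonded to N3; C6 carries a methyl group and one hydrogen, and N3 carries a phenyl group. Which bonds form? There are two: C8-N3 joins the carbon end of the chain to the imine nitrogen, and O1-C6 joins its oxygen end to the imine carbon. What becomes of the multiple bonds? N3-C6 drops to a single bond. C8-N2 is drawn triple in the nitrile oxide and double in the product. The product has a new ring, closed by C8-N3 and O1-C6, and it carries no formal charges. C6 is now a stereocentre, bearing O1, N3, the methyl group and its hydrogen, and N3 bears C6, C8 and the phenyl group. B3LYP-D3(BJ)/def2-SVP for energies, geometries and harmonic frequencies alike, ideal gases at 298.15 K and 1 atm each; in this class two molecules meet at the saddle point, and barriers count from the separated molecules. The Gibbs free energy of activation is the electronic barrier plus the changes in zero-point energy and thermal enthalpy, plus the entropy term, which is minus the temperature times the change in entropy. This step's barrier is 3.3 kcal/mol in electronic energy and 16.7 kcal/mol in free energy: a correction of +13.4 kcal/mol. Taken alone the entropy term amounts to +13.1 kcal/mol; joining two freely moving molecules into one unit at the saddle point trades translation and rotation for vibration. A median correction of +13.3 kcal/mol comes from 76 counted steps of the class; the range +11.8 kcal/mol to +14.5 kcal/mol covers four of five; the step told here lies inside that range. Expect a further step's barrier in free energy to be its electronic barrier plus 13.3 kcal/mol, with a margin of 1.5 kcal/mol, as in at least four of five counted steps of the class. Here: 16.6 kcal/mol by the sum, 16.7 kcal/mol by the calculation: 0.1 kcal/mol apart, inside the margin.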